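Student: What actually happens when these two molecules meet?

Tutor: How high is the climb from the two open molecules to the ring, and what does the structure at the top look like? Begin with the drawing, since everything we can say without a calculation stands there: `C[C:8](C)=[S+:4][O-:7].CCCC[C:3]#[CH:2]>>CCCC[C:3]1=[CH:2][C:8](C)(C)[S:4][O:7]1`

The step drawn here, read from left to right, is a 1,3-dipolar cycloaddition of a sulfine (a thiocarbonyl oxide) to an alkyne. Partner A is `C[C:8](C)=[S+:4][O-:7]`, which bears S4, O7 and C8, and partner B is `[CH:2]#[C:3]CCCC`, which bears C2 and C3.

Now read the atoms. In partner A, C8 carries two methyl groups and a double bond to S4. S4 has a positive formal charge and is joined to O7, which has a negative one. In partner B, C2 carries a hydrogen and C3 carries a butyl chain. Two bonds form, C8-C2 and O7-C3, and they close a five-membered ring of C3, C2, C8, S4 and O7. C8-S4 drops to a single bond. C2-C3 is triple on the left and double on the right, while S4-O7 is drawn single on both sides.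

That leaves several open questions. How far apart are the atoms of the new bonds at the saddle point, where the reacting atoms form a ring of five atoms? The optimised structure has 2.15 Å for C8-C2 and 2.25 Å for O7-C3 at the transition state. In the finished ring, the calculation has a C8-C2 distance of 1.51 Å at the product end of the path and an O7-C3 distance of 1.36 Å.

Which of the two new bonds has come further, and where does the saddle point lie between the two ends? Bond orders are Wiberg bond orders in the IAO basis and charges are IAO charges, at B3LYP-D3(BJ)/def2-SVP. C8-C2 has made 37% of its change in bond order at the transition state, and O7-C3 has made 24% of its change in bond order. On average the two forming bonds stand at 30% of their change in bond order. What of the bonds that were already there? Here we find a C8-S4 bond order of 1.27, a C2-C3 bond order of 2.47 and an S4-O7 bond order of 1.15. The saddle point is early, and the path has a single stage.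

Which way can electrons pass between the partners? The frontier orbitals offer two pairings: the gap from the HOMO of partner A to the LUMO of partner B at B3LYP-D3(BJ)/def2-SVP, 7.4 eV, is larger than the gap from the HOMO of partner B to the LUMO of partner A at B3LYP-D3(BJ)/def2-SVP, 5.5 eV.

Now for the energy. Energies are given in electronic energy at ωB97M-V/def2-TZVP//B3LYP-D3(BJ)/def2-SVP in the gas phase and a barrier is counted from the separated molecules, unless something else is named. How high is the climb, then? The calculation arrives at a barrier that comes to 23.1 kcal/mol in electronic energy above the separated molecules at ωB97M-V/def2-TZVP//B3LYP-D3(BJ)/def2-SVP in the gas phase.

What does it cost to bend each partner into its shape at the saddle point, and what comes back from their contact? The 16.4 kcal/mol of electronic energy to distort partner A, the 9.2 kcal/mol of electronic energy to distort partner B and the electronic interaction energy of -11.9 kcal/mol between them add up to the barrier of 13.7 kcal/mol in electronic energy above the separated molecules at B3LYP-D3(BJ)/def2-SVP in the gas phase.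

And where does the step end? The ring lies at the close of the path, with a reaction energy that comes to -49.6 kcal/mol in electronic energy between the separate, relaxed molecules of the two sides at ωB97M-V/def2-TZVP//B3LYP-D3(BJ)/def2-SVP in the gas phase.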